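The bonds to account for in `C[N:1]1[CH2:5][C@:3](C)(c2ccc(Br)cc2)[C:2]1=O>>C[N:1]=[C:2]=O.C[C:3](c1ccc(Br)cc1)=[CH2:5]` are C3-C2 and C5-N1, and both break. As drawn, from left to right, this step is a [2+2] cycloreversion of a beta-lactam to an alkene and an isocyanate. The reactant, `C[N:1]1[CH2:5][C@:3](C)(c2ccc(Br)cc2)[C:2]1=O`, holds a four-membered ring in which N1 is joined to C2 and C5, and C3 is joined to the same two atoms. C2 is the carbonyl carbon of the ring amide. N1 carries a methyl group, and C5 is a methylene carbon. C3 is a quaternary stereocentre, bearing a methyl group and a para-bromophenyl group beside its two ring bonds. The two bonds that break lie on opposite sides of the ring, and the other two sides become the two product molecules. In `C[N:1]=[C:2]=O`, N1-C2 rises to a double bond, and C2 stands between N1 and its oxygen in a cumulated chain. In `[CH2:5]=[C:3](C)c1ccc(Br)cc1`, C3-C5 rises to a double bond, with C5 as a methylene end and C3 as an alkene carbon carrying the methyl and para-bromophenyl groups. Geometries from B3LYP-D3(BJ)/def2-SVP; on them electronic energies in the gas phase, barriers from the reactant at its lowest located minimum. The barrier of this step: 57.7 kcal/mol at B3LYP/def2-SVP; 57.0 kcal/mol at B3LYP-D3(BJ)/def2-SVP; the move, -0.7 kcal/mol. The class's own record, 46 steps computed alike: a median move of 0.0 kcal/mol, eight of ten from -0.4 kcal/mol to +0.3 kcal/mol: this step lies under the lower end of that span. The class's median move, 0.0 kcal/mol, is slight, and the allowance is what counts; the barrier at B3LYP-D3(BJ)/def2-SVP of a next step computed alike is estimated by its barrier at B3LYP/def2-SVP with the class's median added, give or take 0.4 kcal/mol: the sum lay that near in eight of ten or more of the steps counted. This step's own barriers, 57.7 kcal/mol at B3LYP/def2-SVP and 57.0 kcal/mol at B3LYP-D3(BJ)/def2-SVP, differ by 0.7 kcal/mol; the class's median added gives a sum of 57.7 kcal/mol, 0.7 kcal/mol away: outside the allowance. This step does not belong to the 46 steps counted.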